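`[CH3:7][OH:9].C[C:8](C)=[N:4]c1cc(F)cc(F)c1>>[CH2:7]=[O:9].C[CH:8](C)[NH:4]c1cc(F)cc(F)c1`

`[CH3:7][OH:9].C[C:8](C)=[N:4]c1c(F)c(F)c(F)c(F)c1F>>[CH2:7]=[O:9].C[CH:8](C)[NH:4]c1c(F)c(F)c(F)c(F)c1F`

The two reactions drawn here belong to one class: read from left to right, each is an uncatalysed transfer of two hydrogens from an alcohol to an imine.

The single change between the two structures lies in the ring on N4: the 3,5-difluorophenyl member carries fluorine at the two meta carbons and hydrogen at the other three open ring positions, whereas the pentafluorophenyl member carries fluorine at both ortho carbons, both meta carbons and the para carbon. Everything else in the drawings is identical. The alcohol in both members is methanol, with C7 bonded to O9, H9 on O9 and H7 among the hydrogens on C7. The imine in both members is built on the C8-N4 double bond; C8 bears two methyl groups, and N4 bears the ring. The varied group therefore sits directly on N4, one of the reacting atoms, through the ring carbon bonded to it. Its fluorines stand further off, on the ring, and none lies on a reacting atom.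

In both members, two bonds form: H7-C8 and H9-N4. Two bonds break: H7-C7 and O9-H9. As drawn, C8-N4 drops to a single bond and C7-O9 rises to a double bond. The products of both members are formaldehyde, made up of C7, O9 and their two remaining hydrogens on C7, and a secondary amine, in which N4 bears the ring, the former H9 and C8, while C8 bears the former H7 and the two methyl groups.

One set of geometries, from the gas phase, serves both media; the numbers compared are electronic energies at B3LYP-D3(BJ)/def2-SVP; both members' barriers are counted from the separated molecules; gaps of 1.0 kcal/mol or less are left uncalled. In the gas phase one finds a barrier of 19.4 kcal/mol for the 3,5-difluorophenyl member and of 23.5 kcal/mol for the pentafluorophenyl member, a gap of 4.1 kcal/mol with the 3,5-difluorophenyl member as the lower. In a conductor-like polarizable continuum model of toluene the barrier is 20.5 kcal/mol for the 3,5-difluorophenyl member and 24.3 kcal/mol for the pentafluorophenyl member; the 3,5-difluorophenyl member's is the lower by 3.8 kcal/mol. Going from the gas phase to the conductor-like model of toluene, the barrier of the 3,5-difluorophenyl member moves by +1.1 kcal/mol, that of the pentafluorophenyl member by +0.8 kcal/mol; the gap between the two, counted as the pentafluorophenyl member's barrier less the 3,5-difluorophenyl member's, changes from +4.1 kcal/mol to +3.8 kcal/mol, by 0.3 kcal/mol. For the 192 pairs counted in this class, which 189 reactions make up, the median size of a barrier's move is 0.8 kcal/mol, that of a gap's move 0.2 kcal/mol; 0.4 kcal/mol or less is the move of eight gaps in ten; the order that is called in the gas phase, in 103 pairs, stands in the conductor-like model of toluene in 88, is turned round in none and is too close to call in 15; this pair is among those counted. As for a further pair of this class, the gap in the gas phase stands for the gap in the conductor-like model of toluene, give or take 0.4 kcal/mol in eight cases of ten; against a gap's 0.2 kcal/mol, a barrier's own median move is 0.8 kcal/mol: twice as much or more; none of these numbers says how accurate the continuum model is. The gap of this pair moves by 0.3 kcal/mol, which lies within the 0.4 kcal/mol that covers eight cases of ten; and the order stands: the lower barrier is the 3,5-difluorophenyl member's in the gas phase and in the conductor-like model of toluene.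

How often such an estimate holds was counted on some computed cases of the class; for further cases it may hold less often.

The gas-phase barriers are better taken from ωB97M-V/def2-TZVP, which on the same geometries gives 31.3 kcal/mol for the 3,5-difluorophenyl member and 34.8 kcal/mol for the pentafluorophenyl member.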